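Start at the reactant end of the path, with the two molecules as drawn: the amine borane `[BH3-][NH3+]` and the ketone `O=C(c1ccncc1)C(F)F`. The full step, with labels on the reacting atoms, is `[BH3-:9][NH3+:1].FC(F)[C:7](c1ccncc1)=[O:3]>>[BH2:9][NH2:1].FC(F)[C@@H:7](c1ccncc1)[OH:3]`. The step drawn here, read from left to right, is a transfer of two hydrogens from an amine borane to a carbonyl group.

Read the left side first. Boron B9 carries three hydrogens and a formal negative charge; nitrogen N1 carries three hydrogens and a formal positive charge, and these two atoms are bonded to each other. H9 is one of the hydrogens on B9, and H1 is one of those on N1. In the other molecule, C7 is double-bonded to O3 and also holds a pyridine ring and a difluoromethyl group.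

Now the right side. The former H9 is bonded to C7 and the former H1 to O3, so C7 carries four different groups and O3 is the oxygen of a hydroxyl group. Two bonds form, H9-C7 and H1-O3. Two break, B9-H9 and H1-N1. C7-O3 drops to a single bond. Boron and nitrogen stay joined in `BN`, each with two hydrogens. The amine borane gives up one hydrogen from each end, and the carbonyl group takes up both.

Several things are open from here: the height of the climb, the place of its top, and the way the four bonds share out the change. For all that comes next, the level is B3LYP-D3(BJ)/def2-SVP in the gas phase and the energies are given in electronic energy, unless something else is named; a barrier is counted from the complex of the two partners. The bond orders are of Wiberg's kind, in the IAO basis.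

How high is the climb from the complex of the two molecules? The calculation gives a barrier in electronic energy above the complex of the two partners at B3LYP-D3(BJ)/def2-SVP in the gas phase that comes to 5.5 kcal/mol. Beside it stands a barrier in electronic energy above the complex of the two partners at ωB97M-V/def2-TZVP//B3LYP-D3(BJ)/def2-SVP in the gas phase that comes to 8.2 kcal/mol.

Where does the transition state lie? The transition state comes at 41% of the stretch of the path in which the bonds change. And how much of the bond change is done there? The four forming and breaking bonds have made 34% of their change in bond order at the transition state, on average: by that measure (under 40% early, over 60% late) it is early; where it lies on the way, in per cent of the stretch, is another measure.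

Do H1-O3 and H1-N1, the two bonds at H1, change one after the other or at the same time? Along the path H1-O3 and H1-N1 change together. For this step as a whole, the path runs in one stage.

And the two bonds at H9, where is each of them half changed? B9-H9 is half changed at 44% of the stretch of the path in which the bonds change, and H9-C7 is half changed at 45% of that stretch.

Turn now to H1 and H9, and read the four bonds that these two hydrogens share. 50% into the stretch of the path in which the bonds change, the electronic energy at B3LYP-D3(BJ)/def2-SVP in the gas phase stands at 3.4 kcal/mol above the complex of the two partners; H1-O3 is 1.25 Å long (bond order 0.42), H9-C7 is 1.25 Å long (0.58), H1-N1 is 1.26 Å long (0.47), B9-H9 is 1.47 Å long (0.33).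

Stay with H1 and H9 for the next point. 96% into that stretch the energy stands at -14.7 kcal/mol; H1-O3 is 0.98 Å long (bond order 0.79), H9-C7 is 1.11 Å long (0.83), H1-N1 is 1.91 Å long (0.08), B9-H9 is 1.83 Å long (0.08). The point at 96% of that stretch is not the path's end: its energy stands 8.2 kcal/mol above the minimum at the product end of the path. The step as drawn has a reaction energy of -22.9 kcal/mol in electronic energy between the minima at the two ends of the path at B3LYP-D3(BJ)/def2-SVP in the gas phase.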